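`[O:4]=[CH:8][C:9]#[C:3][C:10]#[CH:1]`

The starting molecule is `O=[CH:8][C:9]#[C:3][C:10]#[CH:1]`. Read off the drawing, it is a straight run of five carbons: an aldehyde carbon C8 that bears the oxygen O4 and the hydrogen H8, then the triple bond C9-C3, then a second triple bond from C10 to the terminal carbon C1, which carries its own hydrogen. Every reacting atom sits in this one conjugated chain, and no other group hangs on it.

Four rearrangements start here. On path 4 the aldehyde hydrogen travels the whole length of the chain: C8-H8 breaks, C1-H8 forms, and the product is `[CH2:1]=[C:10]=[C:3]=[C:9]=[C:8]=O`, with the reacting atoms in a ring of six at the transition state. On path 3 no hydrogen moves. C9-C10 forms, and the drawn product `[CH-]=[C:10]1[C+:3]=[C:9]1C=O` has a three-membered ring with a formal positive charge on C3 and a formal negative charge on the outer carbon. On path 1 the same aldehyde hydrogen goes only as far as C3: C8-H8 breaks and C3-H8 forms, through a ring of four reacting atoms, to `C#CC=C=C=O`. On path 2 the oxygen reaches for the far end of the chain: O4-C1 forms and a six-membered ring closes, `[C:3]1=[C:10]=[CH:1][O:4][CH:8]=[C:9]=1`.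

The forecaster reasoned that the ranking would depend on how much the straight chain must bend, on how many atoms the moving group passes over, and on whether the product could spread its charge. It thought that the oxygen closure of path 2 needed no hydrogen to move and could bend the chain gradually, and it expected that path to have the lowest barrier. For path 4 the forecaster pictured the whole chain folding back for a long hydrogen transfer, and it expected a relaxed product to keep that barrier in second place. The four-centre shift of path 1 should demand severe bending at C9, the forecaster argued, and should therefore come third. Path 3 was expected to come highest, since the forecaster judged that separated charges with no solvent around and a small ring would be very costly.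

Throughout, energies are given in electronic energy at ωB97M-V/def2-TZVP//B3LYP-D3(BJ)/def2-SVP in the gas phase, unless something else is named, and a barrier is counted from the minimum at the reactant end of the path. On the ranking, the blind forecast that the barriers would rise in the order path 2, path 4, path 1 and path 3 does not hold: in rising order of the barrier in electronic energy above the minimum at the reactant end of the path at ωB97M-V/def2-TZVP//B3LYP-D3(BJ)/def2-SVP in the gas phase: path 3, 53.7 kcal/mol; path 2, 62.7 kcal/mol; path 4, 72.0 kcal/mol; path 1, 82.6 kcal/mol.

Between the two closest rivals, the barrier in electronic energy above the minimum at the reactant end of the path at ωB97M-V/def2-TZVP//B3LYP-D3(BJ)/def2-SVP in the gas phase of path 3 lies 9.0 kcal/mol below that of path 2. The whole set spans a range of 28.9 kcal/mol between the lowest and the highest value of the barrier in electronic energy above the minimum at the reactant end of the path at ωB97M-V/def2-TZVP//B3LYP-D3(BJ)/def2-SVP in the gas phase in the series.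

What do the products look like in energy? The calculation gives them in rising order of the reaction energy in electronic energy between the minima at the two ends of the path at ωB97M-V/def2-TZVP//B3LYP-D3(BJ)/def2-SVP in the gas phase: path 4, -1.3 kcal/mol; path 1, -0.2 kcal/mol; path 2, 42.8 kcal/mol; path 3, 52.2 kcal/mol.

How far has each transition state come along its path? For that question bond orders are Wiberg bond orders in the IAO basis, at B3LYP-D3(BJ)/def2-SVP. On path 4, C8-H8 has made 49% of its change in bond order at the transition state of path 4, and C1-H8 has made 46% of its change in bond order. The calculation adds that the transition state of path 4 is central, with a synchronicity of 0.96 at the transition state of path 4. On path 3, C9-C10 has made 61% of its change in bond order at the transition state of path 3, and the transition state of path 3 is late. On path 1, C8-H8 has made 45% of its change in bond order at the transition state of path 1, while C3-H8 has made 26% of its change in bond order. Here the transition state of path 1 is early, and the saddle point shows a synchronicity of 0.73 at the transition state of path 1. On path 2, O4-C1 has made 36% of its change in bond order at the transition state of path 2, and the transition state of path 2 is early.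

The geometry's own level offers a check on the two ring closures. Path 3 has a 56.7 kcal/mol barrier in electronic energy above the minimum at the reactant end of the path at B3LYP-D3(BJ)/def2-SVP in the gas phase on path 3. Path 2 comes to a 62.9 kcal/mol barrier in electronic energy above the minimum at the reactant end of the path at B3LYP-D3(BJ)/def2-SVP in the gas phase on path 2. By the computed barriers, path 3 is favoured over path 2, of the paths computed.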